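In `CCC(=O)[C:2]1=[N:4][C@H:3](C)[CH2:8]1>>CCC(=O)[C:2](/[N:4]=[CH:3]\C)=[CH2:8]`, a propanoyl group sits on C2, and a methyl group and a hydrogen sit on C3. The step drawn here, read from left to right, is a four-electron ring opening of a 1-azetine. The reactant is a four-membered ring of three carbons and one nitrogen, with C2, N4, C3 and C8 in that sequence around the ring. C2 and N4 are joined by the one double bond of the ring, so C2 is an imine carbon that carries the carbonyl carbon of the propanoyl group directly. N4 bears no substituent outside the ring. C3 is a stereocentre as drawn, with the methyl group, a hydrogen, N4 and C8 as its four neighbours. C8 is a ring methylene between C3 and C2, and it bears two hydrogens and no other group. The carbonyl group and the methyl group on C3 keep their bonds on both sides of the arrow. The C8-C3 bond breaks, and no bond forms between atoms that were unconnected in the reactant. C8-C2 rises to a double bond, N4-C3 rises to a double bond, and C2-N4 drops to a single bond. The product is an open chain with a terminal methylene at C8 and a new double bond between N4 and C3. C3 now bears one hydrogen and the methyl group and is no longer a stereocentre, and the new double bond is drawn with C2 and that methyl group on the same side. On geometries from B3LYP-D3(BJ)/def2-SVP throughout: electronic energies in the gas phase, with barriers from the reactant at its lowest located minimum. The barrier of this step: 38.4 kcal/mol at B3LYP-D3(BJ)/def2-SVP; 41.9 kcal/mol at ωB97M-V/def2-TZVP; the move, +3.5 kcal/mol. Eight of ten of the 328 steps of its class computed alike show a move between +2.7 kcal/mol and +5.3 kcal/mol, with a median of +3.7 kcal/mol: this step lies inside that span. In eight of ten or more of these steps the class's median, added to the barrier at B3LYP-D3(BJ)/def2-SVP, gave the barrier at ωB97M-V/def2-TZVP to within 1.6 kcal/mol: on a next step of the class computed alike allow for that much. Tried on this step: 42.1 kcal/mol expected, 41.9 kcal/mol found at ωB97M-V/def2-TZVP: off by 0.2 kcal/mol, inside the allowance.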